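The forecaster had before it the two drawn structures, the list of bonds that change, the level and the medium, and it had no number of the calculation. The reactant `N[c:2]1[nH][n:7][cH:5][n:8]1` is a five-membered ring of two carbons and three nitrogens, with an amino group on C2 and a hydrogen, H5, on C5. The product `N[C+:2](N[N+:7]#[C-:5])[NH-:8]` is an open chain. Three changes lead from one to the other. The ring bond N8-C5 breaks. C5-H5 breaks as well. N8-H5 forms, so that the hydrogen ends on the nitrogen that has let go of its carbon. In the product C5 is a terminal carbon, drawn with a negative formal charge and a triple bond to N7, while C2 is drawn with a positive and N8 with a negative formal charge. The three reacting atoms N8, C5 and H5 form a ring of three atoms at the transition state.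

The forecaster reasoned that opening a delocalized ring to a chain with separated charges should cost much energy. It thought that donation from the amino group toward C2 and from N7 toward C5 could help, but that neither would make up for the loss. The forecaster argued that a hydrogen shift coupled to ring opening would carry a high barrier even between ends of equal energy. With a product expected to lie high above the reactant, the forecaster concluded that the saddle point should look like the product. The ring bond was expected to be largely broken there, and the bond from carbon to hydrogen was expected to be well stretched. From this picture the forecaster guessed a barrier, two distances and a position of the transition state along the path.

The geometry comes before the energies. At the start the ring shows an N8-C5 distance of 1.37 Å at the reactant end of the path and a C5-H5 distance of 1.09 Å. At the saddle point the calculation gives lengths of 1.42 Å for N8-H5 and 1.15 Å for C5-H5 and 1.95 Å for N8-C5 at the transition state. The new bond ends with an N8-H5 distance of 1.02 Å at the product end of the path. The saddle point has a single imaginary frequency of 1402i cm-1, and of the stretching of the three forming and breaking bonds in the imaginary mode, N8-H5 makes up 88%.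

How far each bond has changed is a question of bond orders, for which the charges are IAO charges and the bond orders are of Wiberg's kind, in the IAO basis, at B3LYP-D3(BJ)/def2-SVP. For the ring bond, N8-C5 has made 40% of its change in bond order at the transition state. For the two bonds to the hydrogen, C5-H5 has made 27% of its change in bond order, and N8-H5 has made 24% of its change in bond order. Over all three, on average the three forming and breaking bonds stand at 30% of their change in bond order. The calculation also finds that the path runs in one stage. The charges describe the migrating hydrogen: the calculation gives 0.15 e on H5 at the reactant end of the path and then 0.29 e on H5 at the transition state.

For the energies, the level is ωB97M-V/def2-TZVP//B3LYP-D3(BJ)/def2-SVP in the gas phase and the energies are given in electronic energy, unless something else is named; a barrier is counted from the minimum at the reactant end of the path. The calculation gives a reaction energy of 50.4 kcal/mol in electronic energy between the minima at the two ends of the path at ωB97M-V/def2-TZVP//B3LYP-D3(BJ)/def2-SVP in the gas phase. The climb to the saddle point comes out as a 96.5 kcal/mol barrier in electronic energy above the minimum at the reactant end of the path at ωB97M-V/def2-TZVP//B3LYP-D3(BJ)/def2-SVP in the gas phase.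

The guesses can now be taken one by one. On the height of the climb, the blind forecast of 75.0 kcal/mol for the barrier in electronic energy above the minimum at the reactant end of the path at ωB97M-V/def2-TZVP//B3LYP-D3(BJ)/def2-SVP in the gas phase came out 21.5 kcal/mol too low. On the ring bond, the blind forecast of 1.95 Å for N8-C5 at the transition state came out exactly right, which counts as a hit. On the bond from carbon to hydrogen, the forecast of 1.40 Å for C5-H5 came out 0.25 Å too long. On the place of the saddle point along the path, the blind forecast that the transition state would be late does not hold: the saddle point is early.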